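Looking at `CC(Cc1csc(n1)NC([C@@H:5](c1ccc(S(=O)(C)=O)cc1)CC1CCOCC1)=O)C.c1cccc2c1C([N:6]([O:8])C2=O)=O>>C(C1CCOCC1)[C:5](c1ccc(cc1)S(=O)(=O)C)C(Nc1scc(n1)CC(C)C)=O.[N:6]1([OH:8])C(=O)c2c(C1=O)cccc2`, the forecaster thought first of O8 as an electrophilic oxygen-centred radical and of C5 as a tertiary carbon bearing the amide carbonyl, the aryl ring and the alkyl chain. The forecaster saw the structures, the bonds that change, the method and the questions, and no number. Read left to right, the step is a hydrogen atom transfer to the phthalimide N-oxyl radical.

The forecaster reasoned that a radical at C5 should spread into both the aromatic ring and the carbonyl. It reasoned that this delocalisation would leave the carbon-hydrogen bond at C5 weaker than an ordinary alkyl one. Two features were expected to work against an especially low barrier. The forecaster argued that the para methylsulfonyl group and the amide carbonyl should make C5 electron-poor. That should weaken the favourable charge transfer from the substrate to the phthalimide oxyl at the saddle point. The forecaster assumed that full overlap would require the carbon-hydrogen bond to align with the pi systems of the ring and the carbonyl. It also expected contacts of the amide hydrogen and the aromatic surfaces with the oxyl to stabilise the two partners. Part of that stabilisation should be lost at the saddle point. The forecaster weighed these features and guessed a barrier.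

For the geometry, the forecaster assumed similar stretching of C5-H5 and H5-O8 from their equilibrium lengths. It reasoned that H5-O8 should be the shorter bond at the transition state because an oxygen-hydrogen bond would be intrinsically shorter than a carbon-hydrogen bond. The forecaster guessed a length for each of the two bonds from this.

The neural network potential OrbMol v2 gave energies and coordinates. The potential was fitted to ωB97M-V/def2-TZVPD. A small network taught on like steps at the potential's target DFT level adjusted the electronic energies and left the geometries unchanged. Counting starts at the two partners' complex, with gas-phase electronic energy.

For this step the computation shows a barrier of 26.6 kcal/mol. The blind guess of 12.0 kcal/mol for the barrier lay 14.6 kcal/mol too low. The step carries a 3.7 kcal/mol reaction energy, from the first minimum to the last, with the products still together as one complex. A single conformer and arrangement of the partners was followed, and a lower one may exist.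

Turning to the geometry, the oxyl's own N6-O8 bond shows N6-O8 measuring 1.25 Å at the reactant end of the path, N6-O8 at 1.31 Å at the saddle point and N6-O8 at 1.37 Å at the product end. The carbon-hydrogen bond that breaks has C5-H5 of length 1.09 Å at the reactant end and C5-H5 at 1.33 Å at the transition state. The forecast of 1.30 Å for C5-H5 proved 0.03 Å too short. The oxygen-hydrogen bond that forms has H5-O8 of length 0.97 Å at the product end and H5-O8 at 1.24 Å in the transition structure. The guess of 1.20 Å for H5-O8 lay 0.04 Å too short. Electronic energies include no zero-point energy, and a hydrogen moves in this step.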